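A: Start with the bonds. In `CC[C:9]([CH2:2][O:3][CH:4]=[CH2:8])=[CH2:1]` the bond C8-C1 forms and the bond O3-C2 breaks. That gives `CC[C:9](=[CH2:2])[CH2:1][CH2:8][CH:4]=[O:3]`.

B: And the bonds between those two?

A: Read the drawings. C4-O3 rises to a double bond. C2-C9 rises to a double bond as well. C8-C4 drops to a single bond, and C9-C1 drops to a single bond. The ethyl group on C9 keeps its place on both sides of the arrow.

B: Count the reacting atoms for me.

A: C1, C9, C2, O3, C4, C8. At the transition state they form a ring of six atoms, and the calculation has it as a boat.

B: Then my questions. Where on the path does the transition state lie? How high is it? Which of the two bonds, the one that forms or the one that breaks, has come further there? And does the path run in a single stage or in several?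

A: Two conventions, then we walk. On bonding, charges are IAO charges and bond orders are Wiberg bond orders in the IAO basis. On energies, what follows is electronic energy at B3LYP-D3(BJ)/def2-SVP in the gas phase wherever nothing else is named, with each barrier counted from the minimum at the reactant end of the path.

B: Begin on the reactant side of the top. What do the two carbon ends and the carbon-oxygen bond look like there?

A: Look at the gap between the two methylene ends and at the ether link: 27% into the stretch of the path in which the bonds change, the electronic energy at B3LYP-D3(BJ)/def2-SVP in the gas phase stands at 29.2 kcal/mol above the minimum at the reactant end of the path; C8-C1 is 2.54 Å long (bond order 0.15), O3-C2 is 1.77 Å long (0.62).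

B: Now the location of the saddle point.

A: In the calculation, the transition state lies at 41% of the stretch of the path in which the bonds change. By another measure, judged by how far the bond changes have come, the transition state is central.

B: And the two bonds at that spot?

A: The computed bond orders say that at the transition state, C8-C1 is less advanced than O3-C2.

B: Give me a marker for each bond along the way.

A: For the bond that breaks, O3-C2 is half changed at 37% of the stretch of the path in which the bonds change. For the bond that forms, C8-C1 is half changed at 56% of that stretch.

B: Does anything interrupt the path between the two ends?

A: As for its form, the path has a single stage.

B: Go on to the product end. I want to see the new carbon-carbon link and the distance between oxygen and its former methylene partner.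

A: Close to the end of the stretch, 97% into the stretch of the path in which the bonds change, the electronic energy at B3LYP-D3(BJ)/def2-SVP in the gas phase stands at 1.9 kcal/mol above the minimum at the reactant end of the path; C8-C1 is 1.69 Å long (bond order 0.91), O3-C2 is 2.42 Å long (0.04).

B: That leaves the height of the top. State it for the geometry's own method, then for the second method on the same geometry.

A: The optimised saddle point corresponds to a 32.2 kcal/mol barrier in electronic energy above the minimum at the reactant end of the path at B3LYP-D3(BJ)/def2-SVP in the gas phase. The single-point energy on that structure yields a 37.4 kcal/mol barrier in electronic energy above the minimum at the reactant end of the path at ωB97M-V/def2-TZVP//B3LYP-D3(BJ)/def2-SVP in the gas phase.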